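Shown `CCC/[CH:9]=[CH:5]/[CH:2]=[CH:8]/COC[CH:4]=[CH2:7]>>CCC[C@H:9]1[CH2:7][C@H:4]2COC[C@H:8]2[CH:2]=[CH:5]1`, the forecaster thought of a single chain closing on itself.

The step drawn here, read from left to right, is an intramolecular Diels-Alder reaction.

What do the structures show? C9, C5, C2 and C8 make up the diene, and C9 carries a propyl group. From C8 a tether runs through a methylene, an ether oxygen and a second methylene to C4, and C4 is doubly bonded to the terminal carbon C7. Two bonds form, C8-C4 and C9-C7. They close a six-membered ring, and the tether closes a five-membered ring holding the oxygen. C2-C5 rises to a double bond, while C8-C2, C5-C9 and C4-C7 each drop to a single bond.

How high should the barrier be? The forecaster reasoned that a plain terminal alkene and a diene with only alkyl substituents would offer no strong polarization to lower it. It argued that the tether should help by holding the reacting ends near each other, and that a five-membered ring should close with ease. The barrier was expected to come out somewhat below that of an unactivated bimolecular cycloaddition.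

Which new bond should be shorter at the saddle point? The forecaster reasoned that the short tether would make C8-C4 form ahead of its partner. The forecaster expected C9-C7 to trail and to be longer, since the propyl group on C9 should resist the approach.

What should the saddle point look like overall? The forecaster pictured the reacting carbons as partly pyramidalized and the diene as partly flattened. It concluded that the transition state would be central, resembling neither reactant nor product.

Now the calculation. Its saddle point carries a single imaginary frequency of 474i cm-1, and the path has a single stage. The ring fusion at this saddle point is cis.

What of the bond beside the tether? The optimised structure has C8-C4 measuring 2.26 Å at the transition state, set beside C8-C4 measuring 1.54 Å at the product end of the path. The blind forecast of 2.18 Å for C8-C4 at the transition state turned out 0.08 Å too short, which counts as a hit.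

And the bond at the carbon bearing the propyl group? Here the optimised structure has C9-C7 measuring 2.23 Å, set beside C9-C7 measuring 1.53 Å at the product end of the path. The blind forecast of 2.40 Å for C9-C7 at the transition state turned out 0.17 Å too long.

How far has the bonding changed at that point? For this question, the bond orders are of Wiberg's kind, in the IAO basis and the charges are IAO charges, at B3LYP-D3(BJ)/def2-SVP. The new bonds stand at a bond order of 0.32 for C8-C4 at the transition state and a bond order of 0.37 for C9-C7. Along the diene, the calculation has a bond order of 1.39 for C2-C5, a bond order of 1.49 for C8-C2 and a bond order of 1.46 for C5-C9. The alkene carbons share a bond order of 1.53 for C4-C7. C8-C4 has covered 33% of the way to its product bond order, and C9-C7 has covered 37% of the way to its product bond order. Of the stretching of the two forming bonds in the imaginary mode, C8-C4 makes up 48%. At the transition state, C9-C7 and C8-C4 are about equally far along, and the calculation assigns a synchronicity of 0.94 at the transition state. The two forming bonds have made 35% of their change in bond order on average at the transition state. The blind forecast that the transition state would be central does not hold: the transition state is early.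

What remains is the energy of the step. From here on, unless the sentence names something else, read every energy as electronic energy at ωB97X-D/def2-TZVP on geometries from B3LYP-D3(BJ)/def2-SVP in the gas phase and every barrier as measured from the reactant at its lowest located minimum. Closing both rings comes with a reaction energy that comes to -37.2 kcal/mol in electronic energy between the reactant and the product, each at its lowest located minimum at ωB97X-D/def2-TZVP//B3LYP-D3(BJ)/def2-SVP in the gas phase.

How high is the climb to the saddle point? The calculation arrives at a barrier of 27.3 kcal/mol in electronic energy above the reactant at its lowest located minimum at ωB97X-D/def2-TZVP//B3LYP-D3(BJ)/def2-SVP in the gas phase. The blind forecast of 29.0 kcal/mol for the barrier in electronic energy above the reactant at its lowest located minimum at ωB97X-D/def2-TZVP//B3LYP-D3(BJ)/def2-SVP in the gas phase turned out 1.7 kcal/mol too high, which counts as a hit.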